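In the reaction `COC(=O)[C:9]1=[C:1](OC(F)(F)F)[O:3][C:4](=[O:2])[C:7]1=[O:6]>>COC(=O)[C:9]([C:1](OC(F)(F)F)=[O:3])=[C:7]=[O:6].[C-:4]#[O+:2]`, C9 bears a methyl ester group and C1 bears a trifluoromethoxy group, and these two carbons are joined by the only carbon-carbon double bond of the ring. As drawn, from left to right, this step is a loss of carbon monoxide from a furan-2,3-dione to an alpha-oxoketene.

The reactant is a five-membered ring of four carbons and one oxygen, running from C9 through C1, O3, C4 and C7 and back to C9. O3 is the ring oxygen and links C1 to C4. C4 is a carbonyl carbon doubly bonded to O2, and C7 is a carbonyl carbon doubly bonded to O6. C4 and C7 are neighbours, so the ring holds two adjacent carbonyl groups. C1 carries two oxygens: O3 in the ring and the oxygen of the trifluoromethoxy group. C9 carries three carbons: C1, C7 and the carbonyl carbon of the ester group.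

Two ring bonds break, O3-C4 and C4-C7. These are the two bonds that hold C4 in the ring, so C4 departs with O2 as carbon monoxide, `[C-:4]#[O+:2]`, and C4-O2 rises to a triple bond. The other product, `COC(=O)[C:9](=[C:7]=[O:6])[C:1](=[O:3])OC(F)(F)F`, is an open chain. In it, O3-C1 rises to a double bond, C9-C1 drops to a single bond and C7-C9 rises to a double bond. C1 now bears O3 as a carbonyl oxygen, and C7 stands between C9 and O6 with a double bond to each. The bonds within the ester group and the trifluoromethoxy group are the same on both sides as drawn.

Gas phase, electronic energies, barriers from the reactant at its lowest located minimum; the geometries come from B3LYP-D3(BJ)/def2-SVP. 17.3 kcal/mol at B3LYP/def2-SVP, 17.0 kcal/mol at B3LYP-D3(BJ)/def2-SVP: this step's barrier moves by -0.3 kcal/mol between the two. In its class, 219 steps computed alike, the same change comes to -0.5 kcal/mol in the median and to between -1.0 kcal/mol and -0.2 kcal/mol in eight of ten: this step lies inside that span. A small median move, -0.5 kcal/mol: on a next step of this class computed alike allow for 0.5 kcal/mol around the barrier at B3LYP/def2-SVP with the median added: so near the sum came to the barrier at B3LYP-D3(BJ)/def2-SVP in eight of ten or more of these steps. On this step itself 17.3 kcal/mol with the median added gives 16.8 kcal/mol, 0.2 kcal/mol from the 17.0 kcal/mol at B3LYP-D3(BJ)/def2-SVP: within that allowance.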